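The hydrogen member is `[CH:9]#[N+:6][S-:7].CS[CH:4]=[CH2:2]>>CS[C@H:4]1[CH:9]=[N:6][S:7][CH2:2]1`, and the 4-bromophenyl member is `Brc1ccc([C:9]#[N+:6][S-:7])cc1.CS[CH:4]=[CH2:2]>>CS[C@@H:4]1[C:9](c2ccc(Br)cc2)=[N:6][S:7][CH2:2]1`.

The two reactions drawn here belong to one class: read from left to right, each is a 1,3-dipolar cycloaddition of a nitrile sulfide to an alkene.

The single change between the two structures stands on C9, the carbon end of the nitrile sulfide: the hydrogen member carries a hydrogen atom there, and the 4-bromophenyl member carries the 4-bromophenyl group, a benzene ring with bromine para to C9. That group sits directly on an atom that gains a bond. In each nitrile sulfide the chain runs C9, N6, S7, with C9 triply bonded to a positively charged N6 and with a negatively charged S7 at the end. The partner in both members is the same alkene, methyl vinyl sulfide: C4 bears the methylthio group and C2 is the terminal methylene. Two bonds form, C9-C4 and S7-C2, and none breaks. C4-C2 drops to a single bond, and C9-N6 drops to a double bond. Each product is a neutral five-membered ring of three carbon atoms, one nitrogen and one sulfur. Around that ring run C4, C9, N6, S7 and C2, with the methylthio group still on C4 and the group of each member still on C9.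

No lower barrier is named where the two lie within 1.0 kcal/mol; the two barriers have the same kind of zero: the separated molecules; the numbers compared are barriers at B3LYP-D3(BJ)/def2-SVP in the gas phase; both kinds of energy rest on the geometries computed at B3LYP-D3(BJ)/def2-SVP, and the harmonic frequencies are computed there too; the free energies are for 298.15 K, each molecule taken as an ideal gas at 1 atm; the free energy, unlike the electronic energy, counts that two separate molecules give up free motion to reach one saddle point.

For the hydrogen member the barrier in electronic energy is 5.9 kcal/mol, for the 4-bromophenyl member it is 5.7 kcal/mol: the two lie 0.2 kcal/mol apart, too close to call.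

The hydrogen member comes to a barrier of 17.8 kcal/mol in free energy, the 4-bromophenyl member to one of 19.2 kcal/mol: the two lie 1.4 kcal/mol apart, and the hydrogen member has the lower barrier.

The barriers move by +11.9 kcal/mol for the hydrogen member and by +13.5 kcal/mol for the 4-bromophenyl member between electronic energy and free energy: the gap (the 4-bromophenyl member's barrier less the hydrogen member's) goes from -0.2 kcal/mol to +1.4 kcal/mol and so moves by 1.6 kcal/mol.

For the 522 pairs counted in this class, which 364 reactions make up, by size, the median move is 13.0 kcal/mol for a barrier and 0.5 kcal/mol for a gap, and eight gaps of ten move by 1.0 kcal/mol or less; among the 284 pairs with a called gap in electronic energy the order is the same in free energy for 229, the other way round for 1 and too close to call for 54; this pair is among those counted.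

If a further pair of this class is in question, the estimate of the gap in free energy is the gap in electronic energy, to within 1.0 kcal/mol in eight cases of ten; against a gap's 0.5 kcal/mol, a barrier's own median move is 13.0 kcal/mol: twice as much or more; what is counted is what the change of the kind of energy does to a pair's gap, not the error of the harmonic treatment.

Worked on this pair: a move of 1.6 kcal/mol, beyond the allowance of 1.0 kcal/mol; the order of the two is too close to call in electronic energy and called in free energy, with the hydrogen member the lower.

How often such an estimate holds was counted on some computed cases of the class; for further cases it may hold less often.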